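Question: in the step `CO[c:8]1[cH:5][cH:2]c(=O)o[cH:3]1.C[C:9]#[C:6]C>>CO[C:8]1=[CH:5][C@@H:2]2C(=O)O[C@H:3]1[C:6](C)=[C:9]2C`, which bonds change, how high is the barrier, and where on the path does the transition state lie?

The left-hand partner is a six-membered ring that holds one ring oxygen and a carbonyl group. C8 carries the methoxy group. C3 carries one hydrogen and stands between C8 and the ring oxygen. C2 also carries one hydrogen and stands next to the carbonyl carbon, and C5 links C2 to C8. In the alkyne, C9 and C6 each carry a methyl group. As drawn, from left to right, this step is a Diels-Alder reaction of a 2-pyrone with an alkyne. Two bonds form, C2-C9 and C3-C6. In the product, C5-C8 and C9-C6 are drawn as double bonds.

The forecaster reasoned that the asymmetry of the path would come from the ring alone. The forecaster expected the ring oxygen and the methoxy group to push electron density along the chain, which should give C3 the larger frontier-orbital coefficient. It expected C3-C6 to change before C2-C9. The forecaster reasoned that the two bonds would stay coupled through one cyclic array of electrons, so the path should run in one stage. The forecaster reasoned that the unactivated alkyne and its two methyl groups would add to the barrier, and that giving up the stabilisation of the ring would add to it too. The forecaster judged that the transition state would be central, since bond formation should be under way while the conjugation of the carbonyl and methoxy groups should still be intact.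

For the numbers that answer all this, the level is B3LYP-D3(BJ)/def2-SVP in the gas phase and the energies are given in electronic energy, unless something else is named; a barrier is counted from the complex of the two partners. By bond order is meant the Wiberg bond order in the IAO basis, by charge the IAO charge.

Where does the transition state lie? The transition state comes at 37% of the stretch of the path in which the bonds change. The blind forecast that the transition state would be central does not hold: the two forming bonds have made 33% of their change in bond order at the transition state, on average: by that measure (under 40% early, over 60% late) it is early; where it lies on the way, in per cent of the stretch, is another measure.

For the height of that saddle point the calculation gives a barrier in electronic energy above the complex of the two partners at ωB97M-V/def2-TZVP//B3LYP-D3(BJ)/def2-SVP in the gas phase that comes to 25.8 kcal/mol. The same saddle point also carries a barrier in electronic energy above the complex of the two partners at B3LYP-D3(BJ)/def2-SVP in the gas phase that comes to 24.1 kcal/mol. The blind forecast of 26.0 kcal/mol for the barrier in electronic energy above the complex of the two partners at B3LYP-D3(BJ)/def2-SVP in the gas phase came out 1.9 kcal/mol too high, which counts as a hit.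

On the shape of the path, the blind forecast that the path would run in one stage holds: along the path the bonds change in one stage.

Do the two forming bonds change together or one after the other? The forecast that C3-C6 would change before C2-C9 along the path has the numbers leaning in its favour: they put C3-C6 ahead, though not by enough on every measure for a firm call.

The bonds to look at beyond the saddle point are C2-C9 and C3-C6: 50% into the stretch of the path in which the bonds change, the electronic energy at B3LYP-D3(BJ)/def2-SVP in the gas phase stands at 20.6 kcal/mol above the complex of the two partners; C2-C9 is 2.29 Å long (bond order 0.41), C3-C6 is 1.93 Å long (0.60). Then, for the same pair of bonds, 97% into that stretch the energy stands at -18.7 kcal/mol; C2-C9 is 1.68 Å long (bond order 0.88), C3-C6 is 1.56 Å long (0.94).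

At 97% of that stretch the path is not yet at its end: the energy there lies 16.5 kcal/mol above the minimum at the product end of the path. The whole step has a reaction energy in electronic energy between the minima at the two ends of the path at B3LYP-D3(BJ)/def2-SVP in the gas phase that comes to -35.2 kcal/mol.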